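I have a nitrone and an alkene that carries an aldehyde group: which atoms react in this step, and what barrier should I allow for?

Start with what the drawings show. The nitrone `C=CC[N+:6](=[CH2:8])[O-:3]` has three atoms in a row at its reacting end: O3, N6 and C8. O3 is a terminal oxygen with a formal minus charge. N6 bears the formal plus charge and also an allyl group. C8 is a methylene end, double-bonded to N6. The alkene `[CH2:7]=[CH:9]C=O` offers two reacting carbons. C7 is its terminal methylene, with two hydrogens on it, and C9 carries one hydrogen and the aldehyde group. With labels on the reacting atoms, the whole step reads `C=CC[N+:6](=[CH2:8])[O-:3].O=C[CH:9]=[CH2:7]>>C=CC[N:6]1[CH2:8][C@@H:9](C=O)[CH2:7][O:3]1`. As drawn, from left to right, this step is a 1,3-dipolar cycloaddition of a nitrone to an alkene.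

Now pair up the atoms. Two bonds form, C8-C9 and O3-C7. The new C8-C9 bond joins the methylene end of the nitrone to the carbon that holds the aldehyde group, and the new O3-C7 bond joins the oxygen to the terminal carbon of the alkene. C8-N6 drops to a single bond, and C9-C7 drops to a single bond. The allyl group stands unchanged in the product, with its own double bond, and so does the aldehyde group on C9.

What is new in the product is a neutral ring of five atoms, with N6 and O3 as neighbours in it. N6 bears the allyl group and no formal charge, O3 bears no formal charge either, and C9 is a stereocentre, drawn with one definite configuration.

Both barriers are electronic energies in the gas phase, counted from the complex of the two partners, on geometries from B3LYP-D3(BJ)/def2-SVP. From the separated molecules this step's barrier at B3LYP-D3(BJ)/def2-SVP reads -1.6 kcal/mol: the minus sign means that the saddle point lies below them; they first bind to a complex 9.9 kcal/mol below them, and from that complex the barriers here are counted. The depth of the complex is no sharp number here: in a double-zeta basis close partners borrow each other's basis functions, and that lowers both the complex and the transition state by a few kcal/mol against the separated molecules. This step's barrier reads 8.3 kcal/mol at B3LYP-D3(BJ)/def2-SVP and 10.2 kcal/mol at B3LYP-D3(BJ)/def2-TZVP, a move by +1.9 kcal/mol. Its class, 386 steps computed alike, has a median of +2.5 kcal/mol for that change, with eight of ten from +1.7 kcal/mol to +3.1 kcal/mol: this step lies inside that span. For a next step of this class computed alike: add the class's median to the barrier at B3LYP-D3(BJ)/def2-SVP and allow for 0.8 kcal/mol: in eight of ten or more of these steps the sum lay that near the barrier at B3LYP-D3(BJ)/def2-TZVP. For this step too the sum came within the allowance: 10.8 kcal/mol, 0.6 kcal/mol from its barrier at B3LYP-D3(BJ)/def2-TZVP; without the median added the miss is 1.9 kcal/mol; this step is itself among the 386 steps counted.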